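`[H]/[O+:2]=[C-:3]/[CH2:7]/[C:5](O)=N/C`

The bonds at issue at C5 in `[H]/[O+:2]=[C-:3]/[CH2:7]/[C:5](O)=N/C>>C/N=[C:5](\O)[C:3]([OH:2])=[CH2:7]` are C5-C3 and C5-C7. This step is classed by the bonds that change in it: a carbon-carbon bond forms, a carbon-carbon bond breaks, a carbon-carbon single bond becomes a double bond and a carbon-oxygen double bond becomes a single bond; the other members are steps that start from one molecule, taken from a public data set and computed anew, that share this pattern. For the class it counts which bonds change and which of them share an atom, nothing else in the molecule; no member has more than 10 non-hydrogen atoms.

The reactant is a single open-chain molecule of seven non-hydrogen atoms. It is uncharged overall but drawn with two formal charges joined by a double bond: a plus on O2, which carries a hydrogen, and a minus on C3. The one further neighbour of C3 is the methylene carbon C7, which links C3 to C5. C5 carries a hydroxyl group and a double bond to a nitrogen, and that nitrogen bears a methyl group. The carbon C5, with these groups, is attached to C7 on one side of the arrow and to C3 on the other. C5-C3 forms. C5-C7 breaks. At the saddle point, three of the four labelled atoms form a ring, and the other labelled atom lies outside it. C3-O2 drops to a single bond, and C3-C7 rises to a double bond. In the product the formal charges are gone: O2 is a hydroxyl group on C3, and C7 is a terminal methylene carbon.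

Electronic energies in the gas phase, barriers from the minimum at the reactant end of the path; both levels on geometries from B3LYP-D3(BJ)/def2-SVP. This step's barrier is 25.4 kcal/mol at B3LYP/def2-SVP and 25.5 kcal/mol at B3LYP-D3(BJ)/def2-SVP: it moves by +0.1 kcal/mol. That move has a median of +0.1 kcal/mol in its class (62 steps computed alike) and runs from -0.1 kcal/mol to +0.5 kcal/mol in eight of ten: this step lies inside that span. A small median move, +0.1 kcal/mol: the allowance is what to mind; for a next step computed alike expect the barrier at B3LYP-D3(BJ)/def2-SVP within 0.4 kcal/mol of its barrier at B3LYP/def2-SVP plus the class's median: eight of ten or more of the counted steps lay inside. On this step itself the barrier at B3LYP/def2-SVP lies 0.1 kcal/mol from the one at B3LYP-D3(BJ)/def2-SVP; the median added brings it to 25.5 kcal/mol, 0.0 kcal/mol away: within the allowance. This step is one of the 62 steps counted.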